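`O=[N+]([O-])c1cccc([C:10]([CH:5]=[C:4]=[O:9])=[O:3])c1.[CH2:2]=[O:6]>>O=[N+]([O-])c1cccc([C:10]2=[CH:5][C:4](=[O:9])[O:6][CH2:2][O:3]2)c1`

`O=[N+]([O-])c1cccc([C:10]([CH:5]=[C:4]=[O:9])=[O:3])c1.C[CH:2]=[O:6]>>C[C@H:2]1[O:3][C:10](c2cccc([N+](=O)[O-])c2)=[CH:5][C:4](=[O:9])[O:6]1`

The two reactions shown share their class: either one, taken from left to right as drawn, is a [4+2] cycloaddition of an alpha-oxoketene with a carbonyl compound to a 1,3-dioxin-4-one.

Both reactions start from the same alpha-oxoketene, `[O:9]=[C:4]=[CH:5][C:10](=[O:3])c1cccc([N+](=O)[O-])c1`, in which C10 carries the aryl ring, the carbonyl oxygen O3 and C5, and C5 is joined to the ketene carbon C4, which bears O9. The other molecule on the left-hand side is a carbonyl compound with a double bond between C2 and O6: `[CH2:2]=[O:6]` in the hydrogen member, `C[CH:2]=[O:6]` in the methyl member. The right-hand side of each reaction holds one molecule, a six-membered ring that runs C10, C5, C4, O6, C2, O3 and back to C10: `[O:9]=[C:4]1[CH:5]=[C:10](c2cccc([N+](=O)[O-])c2)[O:3][CH2:2][O:6]1` in the hydrogen member, `C[C@@H:2]1[O:6][C:4](=[O:9])[CH:5]=[C:10](c2cccc([N+](=O)[O-])c2)[O:3]1` in the methyl member. Two bonds are new on the right-hand side: O3-C2 forms and C4-O6 forms, and these close the ring. The double bonds of the left-hand side are gone at three places: C2-O6 drops to a single bond, O3-C10 drops to a single bond and C5-C4 drops to a single bond. C10-C5 rises to a double bond. The one group that is changed sits on C2: a hydrogen in the hydrogen member, a methyl group in the methyl member, beside the other hydrogen on that carbon. C2 is itself an atom whose bonds change, and the group stands directly on it on both sides: on the carbonyl carbon at the left, on the ring carbon between O3 and O6 at the right.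

A reaction energy is, for both members, the difference between the separate, relaxed molecules of the two sides, left-hand side subtracted from right-hand side; neither the kind of energy nor the level changes: each number is an electronic reaction energy at B3LYP-D3(BJ)/def2-SVP; reaction energies are ranked with their signs, the more negative being the lower, and not ranked at 1.0 kcal/mol or less apart; the same structures, those optimised in the gas phase, are used in both media. The hydrogen member's reaction energy in the gas phase amounts to -35.8 kcal/mol, the methyl member's to -33.7 kcal/mol; the two differ by 2.1 kcal/mol, with the hydrogen member the lower. The hydrogen member has a reaction energy of -35.5 kcal/mol in a conductor-like polarizable continuum model of acetonitrile, the methyl member one of -32.5 kcal/mol: a difference of 3.0 kcal/mol, and the hydrogen member lies lower. Run the methyl member's reaction forwards and the hydrogen member's backwards, on paper: the energy of that exchange is the methyl member's reaction energy less the hydrogen member's. Between the gas phase and the conductor-like model of acetonitrile the shifts in reaction energy are +0.3 kcal/mol for the hydrogen member, +1.2 kcal/mol for the methyl member; the difference reads +2.1 kcal/mol in the gas phase and +3.0 kcal/mol in the conductor-like model of acetonitrile and so changes by 0.9 kcal/mol. From 468 reactions of this class 824 pairs were formed and counted: this change of medium shifts a reaction energy by 1.7 kcal/mol and the difference within a pair by 0.5 kcal/mol, median sizes; in eight pairs out of ten the difference changes by at most 1.1 kcal/mol; ranking is possible in the gas phase for 551 pairs: in the conductor-like model of acetonitrile the ranking comes out the same in 502, opposite in 1, too close to call in 48; this pair is part of that count. For a pair of the class that was not counted, take the difference in the conductor-like model of acetonitrile to be its value in the gas phase: within 1.1 kcal/mol of that value eight times out of ten; the lower member stays the lower in 502 of 551 pairs that can be ranked; for a single reaction energy the median shift is 1.7 kcal/mol, two times the difference's 0.5 kcal/mol or more; the counts compare one setting with the other and give no verdict on the continuum model. In this pair the difference changes by 0.9 kcal/mol, within the rule's 1.1 kcal/mol; the hydrogen member stays the lower member, in the gas phase and in the conductor-like model of acetonitrile.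

How often such an estimate holds was counted on some computed cases of the class; for further cases it may hold less often.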